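The bonds at stake can be read from `CCC/[CH:8]=[N+:5]1\CCC(=O)[N-:1]1.C[N:9]=[CH2:2]>>CCC[C@H:8]1[N:5]2CCC(=O)[N:1]2[CH2:2][N:9]1C`: C8-N9 and N1-C2 form, and nothing breaks outright. C8-N5 drops to a single bond, and N9-C2 drops to a single bond. On the left, N5 carries the formal positive charge and N1 the formal negative one, both in a five-membered ring with a carbonyl group next to N1, and C8 bears a propyl chain. The partner brings C2 as its methylene end and N9 with its methyl group. On the right both formal charges are gone, and a new five-membered ring of C8, N5, N1, C2 and N9 shares N1 and N5 with the old ring.

As drawn, from left to right, this step is a 1,3-dipolar cycloaddition of an azomethine imine to an imine.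

The saddle point of this step, of endo shape, and the minima on both sides were optimised at B3LYP-D3(BJ)/def2-SVP. Every other level discussed here is a single point on those geometries. What does a change of level do to the barrier of this one saddle point? How high does the barrier stand at each level? And how much depends on the starting point from which it is counted?

Unless something else is named, barriers are counted from the separated molecules and given in electronic energy, in the gas phase, at B3LYP-D3(BJ)/def2-SVP.

The first single point changes the basis set alone: set against B3LYP-D3(BJ)/def2-SVP, B3LYP-D3(BJ)/def2-TZVP//B3LYP-D3(BJ)/def2-SVP raises the barrier, counted from the separated molecules, by 5.3 kcal/mol; both barriers are in electronic energy in the gas phase. The second changes the functional as well: set against B3LYP-D3(BJ)/def2-SVP, ωB97M-V/def2-TZVP//B3LYP-D3(BJ)/def2-SVP raises the barrier, counted from the separated molecules, by 3.7 kcal/mol; both barriers are in electronic energy in the gas phase.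

With the shifts stated, the barriers themselves can be set out in the same order. In the calculation, one set of structures, the saddle point and the minima on both sides as optimised at B3LYP-D3(BJ)/def2-SVP, gives a barrier in electronic energy above the separated molecules in the gas phase of 1.2 kcal/mol at B3LYP-D3(BJ)/def2-SVP, 6.5 kcal/mol at B3LYP-D3(BJ)/def2-TZVP and 4.9 kcal/mol at ωB97M-V/def2-TZVP.

The separated molecules are one starting point, and the complex of the two partners is another. From that complex, the path to the saddle point has a 9.4 kcal/mol barrier at B3LYP-D3(BJ)/def2-SVP in the gas phase, in electronic energy, above the complex of the two partners. Counted from the complex of the two partners the barrier in electronic energy at B3LYP-D3(BJ)/def2-SVP in the gas phase is 8.2 kcal/mol higher than counted from the separated molecules. The depth of the complex is no sharp number here: in a double-zeta basis close partners borrow each other's basis functions, and that lowers both the complex and the transition state by a few kcal/mol against the separated molecules.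

What of the step as a whole, from the two separate reactants to the fused product? For the geometry's own level, the calculation has a -34.1 kcal/mol reaction energy at B3LYP-D3(BJ)/def2-SVP in the gas phase, in electronic energy, between the separate, relaxed molecules of the two sides. With the basis set changed, the figure is a -24.8 kcal/mol reaction energy at B3LYP-D3(BJ)/def2-TZVP//B3LYP-D3(BJ)/def2-SVP in the gas phase, in electronic energy, between the separate, relaxed molecules of the two sides. With the functional changed as well, it is a -36.5 kcal/mol reaction energy at ωB97M-V/def2-TZVP//B3LYP-D3(BJ)/def2-SVP in the gas phase, in electronic energy, between the separate, relaxed molecules of the two sides.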